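`[H]/N=[C:9](C)\[N:4]=[C:6](\NC)[NH2:3]`

Two bonds have to break, N4-C9 and C6-N3, and one bond has to form, C9-N3. The whole change, with labels on the reacting atoms, is `[H]/N=[C:9](C)\[N:4]=[C:6](\NC)[NH2:3]>>CN[C:6]#[N:4].[H]/N=[C:9](/C)[NH2:3]`.

What do the drawn structures say about these atoms? In the reactant `[H]/N=[C:9](C)\[N:4]=[C:6](\NC)[NH2:3]` the nitrogen N4 links the two carbons C9 and C6. C9 carries a methyl group and an imine nitrogen with one hydrogen. C6 carries a methylamino group and the amino nitrogen N3. In the products N3 stands on C9, in `[H]/N=[C:9](/C)[NH2:3]`, while C6 and N4 stay joined in `CN[C:6]#[N:4]`, where their bond is drawn triple. The amino group moves from one carbon to the other, and the chain is cut at N4. The four reacting atoms C9, N4, C6 and N3 form a ring of four at the transition state.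

Three things are open. Where on the path does the transition state lie? Do the three bonds change in one stage or in several? How high is the barrier?

Two conventions are needed for what comes next. For the energies, barriers are counted from the minimum at the reactant end of the path; unless something else is named they are given in electronic energy, in the gas phase, at B3LYP-D3(BJ)/def2-SVP. For the bonds, by bond order is meant the Wiberg bond order in the IAO basis.

What do the contact from N3 to C9 and the link from C9 to N4 look like in the middle of the stretch, and what does C6-N3 look like there? In the calculation, at 50% of the stretch of the path in which the bonds change the electronic energy at B3LYP-D3(BJ)/def2-SVP in the gas phase is 76.4 kcal/mol above the minimum at the reactant end of the path, with C9-N3 at 1.76 Å (bond order 0.52), N4-C9 at 1.95 Å (0.50), C6-N3 at 1.49 Å (0.87).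

Where does each bond reach its own midpoint? According to the computed bond orders, N4-C9 is half changed at 46% of the stretch of the path in which the bonds change, and C9-N3 is half changed at 51% of that stretch. For the third bond, C6-N3 is half changed at 69% of that stretch.

Where is the top of the path? On the computed profile, the transition state comes at 58% of that stretch. As for its character, judged by how far the bond changes have come, the transition state is central.

How do the bonds stand against one another at that top? The computed bond orders say that at the transition state, C6-N3 is less advanced than C9-N3, and that at the transition state, C6-N3 is less advanced than N4-C9.

Is there one stage or are there several? Along the path the bonds change in one stage.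

How high is the top? The optimised saddle point stands for a 79.0 kcal/mol barrier in electronic energy above the minimum at the reactant end of the path at B3LYP-D3(BJ)/def2-SVP in the gas phase. A second energy on the same geometry yields a 78.0 kcal/mol barrier in electronic energy above the minimum at the reactant end of the path at ωB97M-V/def2-TZVP//B3LYP-D3(BJ)/def2-SVP in the gas phase.

What remains to look at is the product end of the stretch, where the two fragments part: the distances from C9 to N4 and from C6 to N3, and the bond that N3 now has to C9. There, at 99% of the stretch of the path in which the bonds change the electronic energy at B3LYP-D3(BJ)/def2-SVP in the gas phase is 46.8 kcal/mol above the minimum at the reactant end of the path, with C9-N3 at 1.42 Å (bond order 1.05), N4-C9 at 2.55 Å (0.01), C6-N3 at 2.17 Å (0.11).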